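The hydrogen member is drawn as `O=C(C(F)(F)F)[C:2]([CH:8]=[C:1]=[O:7])=[O:6].[CH2:10]=[O:4]>>O=C(C(F)(F)F)[C:2]1=[CH:8][C:1](=[O:7])[O:4][CH2:10][O:6]1`, and the trifluoromethyl member as `O=C(C(F)(F)F)[C:2]([CH:8]=[C:1]=[O:7])=[O:6].FC(F)(F)[CH:10]=[O:4]>>O=C(C(F)(F)F)[C:2]1=[CH:8][C:1](=[O:7])[O:4][C@@H:10](C(F)(F)F)[O:6]1`.

Taken from left to right as drawn, each of the two reactions is a [4+2] cycloaddition of an alpha-oxoketene with a carbonyl compound to a 1,3-dioxin-4-one.

The same alpha-oxoketene stands on the left-hand side of both reactions: C2 carries the carbonyl oxygen O6 and a trifluoroacetyl group, and is joined through C8 to the ketene carbon C1, which bears O7. The trifluoromethyl group of that trifluoroacetyl unit belongs to both members alike. Beside the ketene stands the partner with its C10-O4 double bond: formaldehyde in the hydrogen member, trifluoroacetaldehyde in the trifluoromethyl member. The right-hand side of each reaction is one molecule, with a six-membered ring of C2, C8, C1, O4, C10 and O6. That ring holds two new bonds, O6-C10 and C1-O4, each between atoms that belong to separate molecules on the left-hand side. Every atom pair bonded on the left-hand side remains bonded on the right-hand side, so what is gone is double bonds: O6-C2, C8-C1 and C10-O4 each drop to a single bond, and C2-C8 rises to a double bond. The one group that is changed sits on C10, an atom whose bonds change: a second hydrogen in the hydrogen member, a trifluoromethyl group in the trifluoromethyl member. On the left-hand side it stands on the carbonyl carbon of the partner; on the right-hand side it stands on the ring carbon between O4 and O6, with both oxygens next to it.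

One definition serves both members: right-hand side less left-hand side, taken between the separate, relaxed molecules of the two sides; two reaction energies within 1.0 kcal/mol of each other are too close to call; otherwise the more negative one is named as the lower; structures are not part of the comparison: reactants and products are those optimised at B3LYP-D3(BJ)/def2-SVP for both levels; only the level changes; the reaction energies stay electronic and in the gas phase.

The reaction energies at B3LYP-D3(BJ)/def2-SVP are -33.4 kcal/mol (the hydrogen member) and -31.3 kcal/mol (the trifluoromethyl member): the hydrogen member is lower in reaction energy by 2.1 kcal/mol.

At B3LYP-D3(BJ)/def2-TZVP the reaction energy of the hydrogen member is -27.2 kcal/mol and that of the trifluoromethyl member -23.7 kcal/mol; the difference comes to 3.5 kcal/mol, and the lower value belongs to the hydrogen member.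

The difference, the trifluoromethyl member's reaction energy less the hydrogen member's, is what a formal exchange would cost or give: the trifluoromethyl member's reaction forwards together with the hydrogen member's backwards.

The hydrogen member's reaction energy shifts by +6.2 kcal/mol between B3LYP-D3(BJ)/def2-SVP and B3LYP-D3(BJ)/def2-TZVP; the trifluoromethyl member's shifts by +7.6 kcal/mol; with its sign, the difference is +2.1 kcal/mol before and +3.5 kcal/mol after the change, 1.4 kcal/mol apart.

For this class the count runs over 828 pairs, which draw on 470 reactions: this change of level shifts a reaction energy by 7.5 kcal/mol and the difference within a pair by 0.5 kcal/mol, median sizes; in eight pairs out of ten the difference changes by at most 1.0 kcal/mol; for the 555 pairs that can be ranked at B3LYP-D3(BJ)/def2-SVP, the ranking at B3LYP-D3(BJ)/def2-TZVP is the same in 506, reversed in none and too close to call in 49; this pair was itself counted for the class.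

In the case of one more pair from this class, take the difference as it stands at B3LYP-D3(BJ)/def2-SVP and use that value at B3LYP-D3(BJ)/def2-TZVP: eight pairs out of ten stay within 1.0 kcal/mol; in 506 of the 555 ranked pairs the lower member stays the same; one reaction energy alone shifts by 7.5 kcal/mol in the median, at least double the 0.5 kcal/mol of a difference; agreement between the two settings is counted; the accuracy of either level is a separate matter.

This pair: a change of 1.4 kcal/mol in the difference, outside the 1.0 kcal/mol that covers eight pairs in ten; and the hydrogen member keeps the lower reaction energy from B3LYP-D3(BJ)/def2-SVP to B3LYP-D3(BJ)/def2-TZVP.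

How often such an estimate holds was counted on some computed cases of the class; for further cases it may hold less often.

The reaction energies are better taken from ωB97M-V/def2-TZVP, which on the same geometries gives -32.6 kcal/mol for the hydrogen member and -30.2 kcal/mol for the trifluoromethyl member.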